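Two bonds have to be made and none broken in `[Cl:6][C:2][Cl:3].C[Si](C)(C)[C:8]#[CH:7]>>C[Si](C)(C)[C:8]1=[CH:7][C@:2]1([Cl:6])[Cl:3]`: C2-C7 and C2-C8. The step drawn here, read from left to right, is an addition of a singlet carbene to an alkyne (a cyclopropene forms). The left side holds two molecules. One is dichlorocarbene, `[Cl:6][C:2][Cl:3]`, whose carbene carbon is C2 and whose chlorine atoms are Cl3 and Cl6. The other is trimethylsilylacetylene, `[CH:7]#[C:8][Si](C)(C)C`, a terminal alkyne with C7-C8 as its triple bond. The two alkyne carbons carry different substituents: C8 bears the trimethylsilyl group, attached through silicon, and C7 bears a hydrogen atom. The right side holds a single molecule, `C[Si](C)(C)[C:8]1=[CH:7][C:2]1([Cl:6])[Cl:3]`, whose ring has three members. Each alkyne carbon receives one new bond, and C2 receives both. Drawn with two bonds on the left, C2 has four on the right. C7-C8, triple on the left, is drawn as a double bond on the right. Throughout this class two molecules become one; geometries, harmonic frequencies and energies are all computed at B3LYP-D3(BJ)/def2-SVP in the gas phase; both reaction energies are taken between the separate, relaxed molecules of the two sides, the reactant side's energy being taken off the product side's. This step has an electronic reaction energy of -70.1 kcal/mol; with zero-point energy it stands at -66.6 kcal/mol: a correction of +3.5 kcal/mol. Every vibration keeps some energy even at absolute zero, its zero-point energy; where two molecules join, part of their translation and rotation turns into new vibrations, which add to the product side's zero-point energy. Over 22,029 computed steps of every class in which two molecules become one (up to 28 non-hydrogen atoms), the corrections have their median at +4.5 kcal/mol; +3.4 kcal/mol to +5.6 kcal/mol holds four in five; for a similar step of a class not counted here: add 4.5 kcal/mol to its electronic reaction energy; margin 1.1 kcal/mol. That margin comes from the classes counted, most of them cycloadditions, and holds less often outside them. Within the class, over 239 counted steps, the correction has its median at +3.7 kcal/mol; +3.4 kcal/mol to +3.9 kcal/mol holds four of five; this step lies inside that range. The finer rule puts the reaction energy with zero-point energy of a further step of the class at its electronic reaction energy plus 3.7 kcal/mol, margin 0.3 kcal/mol, that range's farthest reach from its median; both margins are on the correction between the two kinds of energy, neither on the level's own error. On this step, by the count of molecules alone, -70.1 kcal/mol plus 4.5 kcal/mol gives -65.6 kcal/mol, 1.0 kcal/mol from the computed -66.6 kcal/mol: inside the count's margin of 1.1 kcal/mol. The class's rule, worked likewise: -70.1 kcal/mol plus 3.7 kcal/mol gives -66.4 kcal/mol, 0.2 kcal/mol from the computed -66.6 kcal/mol, inside the class's margin of 0.3 kcal/mol; on this step the class's rule is the closer of the two. With the geometries unchanged, a better level, ωB97M-V/def2-TZVP, gives this step an electronic reaction energy of -63.7 kcal/mol.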